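What does the step `C1CC1[N+:2](=[CH2:5])[O-:1].FC(F)(F)[N:3]=[CH2:9]>>FC(F)(F)[N:3]1[CH2:5][N:2](C2CC2)[O:1][CH2:9]1` do to its atoms, bond by bond?

The nitrone nitrogen N2 bears a cyclopropyl ring, O1 and the methylene carbon C5; N2 carries the formal positive charge and O1 the formal negative one. On the imine, the trifluoromethyl group sits on the nitrogen N3, and the other end of the double bond is the methylene carbon C9, which bears two hydrogens.

As drawn, from left to right, this step is a 1,3-dipolar cycloaddition of a nitrone to an imine.

C5 and O1 are the two ends of the three-atom unit of the nitrone, and N3 and C9 are the two atoms of the double bond of the imine. On the product side, C5-N3 is a new bond and O1-C9 is a new bond. C5-N2 drops to a single bond, and N3-C9 drops to a single bond. No atom leaves either partner, and no drawn bond breaks outright. The product is a single molecule with a five-membered ring of one oxygen, two nitrogens and two carbons. C5 stands between the nitrogens N2 and N3, and C9 stands between N3 and O1. Both formal charges are gone, and N2 and O1 are neutral as drawn in the product.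

Each reaction energy is taken between the separate, relaxed molecules of the two sides; the comparison is of electronic energies in the gas phase; one set of geometries, optimised at B3LYP-D3(BJ)/def2-SVP, serves both levels. This step's reaction energy reads -29.0 kcal/mol at B3LYP-D3(BJ)/def2-SVP and -31.4 kcal/mol at ωB97M-V/def2-TZVP, a shift of -2.4 kcal/mol. Over 73 counted steps of this class, shifts run from -5.4 kcal/mol to -1.5 kcal/mol in eight cases of ten, with a median of -2.9 kcal/mol; this step, one of those counted, lies inside that span. For a further step of this class, the class's rule gives that step's reaction energy at ωB97M-V/def2-TZVP as the one at B3LYP-D3(BJ)/def2-SVP less 2.9 kcal/mol, with a margin of 2.5 kcal/mol, that span's farthest reach from its median; that margin is on the change of level alone. This step by the rule: -29.0 kcal/mol less 2.9 kcal/mol comes to -31.9 kcal/mol, against -31.4 kcal/mol at ωB97M-V/def2-TZVP; the two values lie 0.5 kcal/mol apart, inside the margin.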